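Question: how high is the barrier of the cycloaddition `C[C:7]([CH:3]=[CH2:6])=[CH2:2].CNC(=O)[CH:8]=[CH2:4]>>CNC(=O)[C@H:8]1[CH2:6][CH:3]=[C:7](C)[CH2:2][CH2:4]1`, and what does that number depend on?

Start from the structures as drawn. The diene `[CH2:6]=[CH:3][C:7](=[CH2:2])C` carries a methyl group on the inner carbon C7, and its two ends, C2 and C6, are methylene groups. The alkene `[CH2:4]=[CH:8]C(=O)NC` carries a secondary amide group on C8, and C4 is an unsubstituted methylene end. C6-C8 forms and C2-C4 forms. C6-C3, C7-C2 and C8-C4 each drop to a single bond, and C3-C7 rises to a double bond. At the transition state the reacting atoms form a ring of six atoms, in the exo shape, with the amide carbonyl group s-cis to the reacting C8-C4 double bond. The product `CNC(=O)[C@H]1CC=C(C)CC1` has the methyl and amide groups on opposite carbons of its ring.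

The forecaster reasoned that the methyl group feeds electron density into the diene and that the amide group draws it out of the alkene. It reasoned that this pairing of ends suits the electronic matching. The amide was thought to be a weaker helper than an ester or an aldehyde, so the forecaster expected a middling climb. For the reaction energy the forecaster argued that two pi bonds are traded for two sigma bonds, so the step should release a great deal of energy.

One convention is needed: unless something else is named, an energy here is an electronic energy at ωB97M-V/def2-TZVP on geometries from B3LYP-D3(BJ)/def2-SVP in the gas phase, and a barrier is counted from the separated molecules. For this saddle point the calculation gives a barrier in electronic energy above the separated molecules at ωB97M-V/def2-TZVP//B3LYP-D3(BJ)/def2-SVP in the gas phase that comes to 18.3 kcal/mol. On the height of the climb, the blind forecast of 20.0 kcal/mol for the barrier in electronic energy above the separated molecules at ωB97M-V/def2-TZVP//B3LYP-D3(BJ)/def2-SVP in the gas phase was 1.7 kcal/mol too high, which counts as a hit. The product side lies at a reaction energy in electronic energy between the separate, relaxed molecules of the two sides at ωB97M-V/def2-TZVP//B3LYP-D3(BJ)/def2-SVP in the gas phase that comes to -47.1 kcal/mol. The blind forecast of -38.0 kcal/mol for the reaction energy in electronic energy between the separate, relaxed molecules of the two sides at ωB97M-V/def2-TZVP//B3LYP-D3(BJ)/def2-SVP in the gas phase was 9.1 kcal/mol too high.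

Now the starting point of the count. The two partners can form a complex, and from there the optimised structures yield a barrier in electronic energy above the complex of the two partners at ωB97M-V/def2-TZVP//B3LYP-D3(BJ)/def2-SVP in the gas phase that comes to 19.9 kcal/mol. At the level of the geometries, counted from the complex of the two partners the barrier in electronic energy at B3LYP-D3(BJ)/def2-SVP in the gas phase is 3.0 kcal/mol higher than counted from the separated molecules. Keep basis-set superposition in mind: with a double-zeta basis, partners that sit close use each other's basis functions, so the complex and the saddle point both come out a few kcal/mol too low relative to the separated molecules.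

Next the level of theory, on unchanged geometries: with the saddle point and the minima on both sides kept as optimised at B3LYP-D3(BJ)/def2-SVP, the barrier in electronic energy above the separated molecules in the gas phase comes to 11.5 kcal/mol at B3LYP-D3(BJ)/def2-SVP, 16.0 kcal/mol at M06-2X/6-311+G(d,p), 14.0 kcal/mol at M06-2X/6-31G(d) and 18.3 kcal/mol at ωB97M-V/def2-TZVP. As a shift, set against B3LYP-D3(BJ)/def2-SVP, M06-2X/6-311+G(d,p)//B3LYP-D3(BJ)/def2-SVP raises the barrier, counted from the separated molecules, by 4.5 kcal/mol, both in electronic energy in the gas phase. With the other basis of that functional, set against B3LYP-D3(BJ)/def2-SVP, M06-2X/6-31G(d)//B3LYP-D3(BJ)/def2-SVP raises the barrier, counted from the separated molecules, by 2.5 kcal/mol, both in electronic energy in the gas phase.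

The medium comes at the end. For acetonitrile, going from the gas phase to a conductor-like polarizable continuum model of acetonitrile at B3LYP-D3(BJ)/def2-SVP, in electronic energy, raises the barrier, counted from the separated molecules, by 1.6 kcal/mol. In the second model of that solvent, going from the gas phase to the SMD (solvation model based on density) continuum model of acetonitrile at B3LYP-D3(BJ)/def2-SVP, in electronic energy, raises the barrier, counted from the separated molecules, by 1.1 kcal/mol. For toluene, going from the gas phase to a conductor-like polarizable continuum model of toluene at B3LYP-D3(BJ)/def2-SVP, in electronic energy, moves the barrier, counted from the separated molecules, by 0.9 kcal/mol, which counts as about the same. Finally, going from the gas phase to the SMD (solvation model based on density) continuum model of toluene at B3LYP-D3(BJ)/def2-SVP, in electronic energy, moves the barrier, counted from the separated molecules, by 0.6 kcal/mol, which counts as about the same.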